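In `O=C1CC[N+:5](=[CH2:6])[N-:4]1` a five-membered ring holds two adjacent nitrogen atoms. N4 carries the formal negative charge and is bonded to the ring's carbonyl carbon. N5 carries the formal positive charge, a ring methylene group and a doubly bonded exocyclic methylene end, C6. The partner `C[C:3](CC(F)(F)F)=[O:8]` is a ketone: its carbonyl carbon C3 bears a methyl group and a methylene group that ends in a trifluoromethyl group, and O8 is its carbonyl oxygen. The reaction as drawn is `O=C1CC[N+:5](=[CH2:6])[N-:4]1.C[C:3](CC(F)(F)F)=[O:8]>>C[C@:3]1(CC(F)(F)F)[CH2:6][N:5]2CCC(=O)[N:4]2[O:8]1`. Two bonds form, C6-C3 and N4-O8. C6-N5 drops to a single bond, and C3-O8 drops to a single bond. The formal charges on N4 and N5 are gone in the product, and C3 there carries four different groups. The atoms C3, C6, N5, N4 and O8 make up a new five-membered ring, which shares both nitrogen atoms with the original ring. The step drawn here, read from left to right, is a 1,3-dipolar cycloaddition of an azomethine imine to a carbonyl group. This way round is one of two ways in which these two partners could add; calculation alone does not settle which way such partners take in an experiment.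

The saddle point of this step and the minima on both sides were optimised at B3LYP-D3(BJ)/def2-SVP in gas phase. The saddle point has the endo shape: the methyl group on C3 points to the side of the dipole's middle atom, N5. Three other levels enter as single points on those geometries: B3LYP/6-31G(d), M06-2X/6-31G(d) and ωB97X-D/6-311+G(d,p). What does going from the level of the optimisation to each of these do to the barrier? How high is the barrier at each level? And what does each level give for the reaction energy?

Unless the sentence names something else, read every energy as electronic energy at B3LYP-D3(BJ)/def2-SVP in the gas phase and every barrier as measured from the separated molecules. The shifts come first. For the first of the three levels, in electronic energy in the gas phase, the change from B3LYP-D3(BJ)/def2-SVP to B3LYP/6-31G(d)//B3LYP-D3(BJ)/def2-SVP raises the barrier, counted from the separated molecules, by 6.6 kcal/mol. For the second, which shares its basis set with the first, in electronic energy in the gas phase, the change from B3LYP-D3(BJ)/def2-SVP to M06-2X/6-31G(d)//B3LYP-D3(BJ)/def2-SVP moves the barrier, counted from the separated molecules, by 0.7 kcal/mol: the two values count as about the same. For the third, in electronic energy in the gas phase, the change from B3LYP-D3(BJ)/def2-SVP to ωB97X-D/6-311+G(d,p)//B3LYP-D3(BJ)/def2-SVP raises the barrier, counted from the separated molecules, by 3.0 kcal/mol.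

The barriers themselves come next, in the same order of levels. The level of the optimisation yields a barrier of 18.6 kcal/mol in electronic energy above the separated molecules at B3LYP-D3(BJ)/def2-SVP in the gas phase. The first of the other levels yields a barrier of 25.2 kcal/mol in electronic energy above the separated molecules at B3LYP/6-31G(d)//B3LYP-D3(BJ)/def2-SVP in the gas phase. The second gives a barrier of 19.3 kcal/mol in electronic energy above the separated molecules at M06-2X/6-31G(d)//B3LYP-D3(BJ)/def2-SVP in the gas phase. The third closes the series with a barrier of 21.6 kcal/mol in electronic energy above the separated molecules at ωB97X-D/6-311+G(d,p)//B3LYP-D3(BJ)/def2-SVP in the gas phase.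

The two ends of the step remain. For the level of the optimisation, the calculation has a reaction energy that comes to 10.5 kcal/mol in electronic energy between the separate, relaxed molecules of the two sides at B3LYP-D3(BJ)/def2-SVP in the gas phase. The first of the other levels yields a reaction energy that comes to 17.6 kcal/mol in electronic energy between the separate, relaxed molecules of the two sides at B3LYP/6-31G(d)//B3LYP-D3(BJ)/def2-SVP in the gas phase. The second gives a reaction energy that comes to 1.8 kcal/mol in electronic energy between the separate, relaxed molecules of the two sides at M06-2X/6-31G(d)//B3LYP-D3(BJ)/def2-SVP in the gas phase. The third closes the series with a reaction energy that comes to 8.8 kcal/mol in electronic energy between the separate, relaxed molecules of the two sides at ωB97X-D/6-311+G(d,p)//B3LYP-D3(BJ)/def2-SVP in the gas phase.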